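Put this on the board and read it with me: `[N-:9]=[N+:3]=[O:6].CC[C:7](C)=[CH2:4]>>CC[C@:7]1(C)[O:6][N:3]=[N:9][CH2:4]1`.

On seeing these structures the forecaster thought of a weak dipole. The forecaster reasoned that the three-atom molecule on the left would be very stable and reluctant to give up its pi system. It also expected the new ring to gain little from delocalisation.

The step drawn here, read from left to right, is a 1,3-dipolar cycloaddition of nitrous oxide to an alkene.

Partner A is `[N-:9]=[N+:3]=[O:6]`, which bears N3, O6 and N9, and partner B is `[CH2:4]=[C:7](C)CC`, which bears C4 and C7.

Now read the drawing atom by atom. O6 is bonded to N3, and N3 is bonded to N9, with the formal plus charge on N3 and the formal minus charge on N9. In the alkene, C7 carries a methyl and an ethyl group, and C4 is a methylene end. To the right of the arrow you see a five-membered ring of C7, O6, N3, N9 and C4. So O6-C7 forms, N9-C4 forms, O6-N3 drops to a single bond, and C7-C4 drops to a single bond.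

What would you make of the barrier from that alone? The reluctance of partner A should show up in the cost of the climb. The two alkyl groups on C7 should take a little off that cost.

And the two new bonds? The forecaster reasoned that those alkyl groups would make C4 the more nucleophilic and more accessible end. It expected N9 to be the electrophilic end of the dipole and to attack C4. O6 should be the poorer partner at this stage. The alkyl groups should also hamper the approach to C7. So N9-C4 should be well on the way at the transition state, and O6-C7 should still be long.

What about the transition state as a whole? The forecaster reasoned that the step would release energy overall, and that bonding would have begun at one end while the other end stayed distant. It concluded that the transition state would be central along the path.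

Now you turn to the calculation. What shape does the path take? The path has a single stage.

How high is the climb? One convention comes in here: energies are given in enthalpy at ωB97M-V/def2-TZVP//B3LYP-D3(BJ)/def2-SVP in the gas phase and a barrier is counted from the complex of the two partners, unless something else is named. As a plain starting figure, the calculation has a 22.1 kcal/mol barrier in electronic energy above the separated molecules at B3LYP-D3(BJ)/def2-SVP in the gas phase. Next comes a 29.4 kcal/mol barrier in enthalpy above the complex of the two partners at ωB97M-V/def2-TZVP//B3LYP-D3(BJ)/def2-SVP in the gas phase. The blind forecast of 27.0 kcal/mol for the barrier in enthalpy above the complex of the two partners at ωB97M-V/def2-TZVP//B3LYP-D3(BJ)/def2-SVP in the gas phase proved 2.4 kcal/mol too low.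

Where does the path end? The ring closes with a reaction energy of -10.5 kcal/mol in enthalpy between the minima at the two ends of the path at ωB97M-V/def2-TZVP//B3LYP-D3(BJ)/def2-SVP in the gas phase.

What has each partner paid at the top of the climb? The electronic distortion energy of partner B at B3LYP-D3(BJ)/def2-SVP in the gas phase, 9.0 kcal/mol, is smaller than that of partner A, 33.8 kcal/mol. Against that stands an electronic interaction energy of -20.8 kcal/mol between the two distorted partners at the transition state at B3LYP-D3(BJ)/def2-SVP in the gas phase.

Now look at the saddle point itself. One more convention applies here: charges are IAO charges and bond orders are Wiberg bond orders in the IAO basis, at B3LYP-D3(BJ)/def2-SVP. Take the carbon-oxygen bond. The finished ring has O6-C7 at 1.46 Å at the product end of the path, and the saddle point has O6-C7 at 2.15 Å at the transition state. The forecast of 2.45 Å for O6-C7 proved 0.30 Å too long.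

Now the carbon-nitrogen bond. The ring has N9-C4 at 1.47 Å at the product end of the path, and the saddle point has N9-C4 at 2.01 Å at the transition state. On this distance, the forecast of 2.15 Å for N9-C4 proved 0.14 Å too long, which counts as a hit.

Has charge moved between the two molecules? Partner A has taken up 0.19 e of charge at the transition state, and partner B has given up 0.19 e of charge at the transition state.

Bond orders give you the same saddle point in another language. The bond order of O6-C7 at the transition state, 0.28, is smaller than that of N9-C4, 0.45. Among the bonds present from the start, the optimised structure has a bond order of 1.39 for O6-N3 at the transition state, a bond order of 1.47 for C7-C4 and a bond order of 2.09 for N9-N3.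

How far along the path does that put you? O6-C7 has made 32% of its change in bond order, and N9-C4 has made 45% of its change in bond order. On average the two forming bonds stand at 38% of their change in bond order, and the calculation adds a synchronicity of 0.83 at the transition state. The blind forecast that the transition state would be central does not hold: this is an early transition state.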